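What is the barrier of this step, and how does its value depend on the kind of energy quoted? In `CC(C)[N:4]=[N+:2]=[N-:6].C[C:7]#[CH:3]>>CC(C)[n:4]1[n:2][n:6][cH:3][c:7]1C`, the isopropyl group sits on N4 of the azide, N2 stands in the middle and N6 is the bare terminal nitrogen; on the alkyne, the methyl group sits on C7 and C3 carries the hydrogen. Two bonds form, N4-C7 and N6-C3, and these close a five-membered ring of N4, N2, N6, C3 and C7. The isopropyl group and the methyl group end up on neighbouring ring atoms. The step drawn here, read from left to right, is a 1,3-dipolar cycloaddition of an azide to an alkyne.

The forecaster reasoned that simple alkyl groups on both partners would leave the frontier orbital gap large. The forecaster expected a small extra cost from bringing the methyl and isopropyl groups into close contact. A barrier toward the upper end of the usual band for unactivated partners would be the result. The forecaster reasoned that two new sigma bonds in place of two pi bonds should give a large driving force, and that the aromatic product ring should add to it.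

To put numbers on the step: here the level is ωB97M-V/def2-TZVP//B3LYP-D3(BJ)/def2-SVP in the gas phase, energies are told in electronic energy and a barrier is measured from the separated molecules, save where something else is named. The calculation finds a barrier of 20.6 kcal/mol at ωB97M-V/def2-TZVP//B3LYP-D3(BJ)/def2-SVP in the gas phase, in electronic energy, above the separated molecules. The blind forecast of 26.0 kcal/mol for the barrier in electronic energy above the separated molecules at ωB97M-V/def2-TZVP//B3LYP-D3(BJ)/def2-SVP in the gas phase was 5.4 kcal/mol too high.

The first correction brings a barrier of 21.6 kcal/mol at ωB97M-V/def2-TZVP//B3LYP-D3(BJ)/def2-SVP in the gas phase, in electronic energy with zero-point energy, above the separated molecules. The next entry in the series is a barrier of 21.1 kcal/mol at ωB97M-V/def2-TZVP//B3LYP-D3(BJ)/def2-SVP in the gas phase, in enthalpy, above the separated molecules. The saddle point then stands at a barrier of 32.5 kcal/mol at ωB97M-V/def2-TZVP//B3LYP-D3(BJ)/def2-SVP in the gas phase, in free energy (harmonic, 1 atm), above the separated molecules. Put as a shift, going from electronic energy to free energy (harmonic, 1 atm) at B3LYP-D3(BJ)/def2-SVP in the gas phase raises the barrier, counted from the separated molecules, by 11.9 kcal/mol. The treatment of low modes after Grimme gives each vibration an entropy between that of a harmonic oscillator and that of a free rotor, the closer to the rotor the softer the vibration, while zero-point energy and enthalpy stay harmonic. That treatment brings a barrier of 33.0 kcal/mol at ωB97M-V/def2-TZVP//B3LYP-D3(BJ)/def2-SVP in the gas phase, in free energy (low modes after Grimme, 1 atm), above the separated molecules. The change of standard state comes last, and the harmonic treatment there gives a barrier of 30.6 kcal/mol at ωB97M-V/def2-TZVP//B3LYP-D3(BJ)/def2-SVP in the gas phase, in free energy (harmonic, 1 M), above the separated molecules. The low-mode treatment gives a barrier of 31.1 kcal/mol at ωB97M-V/def2-TZVP//B3LYP-D3(BJ)/def2-SVP in the gas phase, in free energy (low modes after Grimme, 1 M), above the separated molecules.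

The step leads to the triazole product. The path ends with a -70.8 kcal/mol reaction energy at ωB97M-V/def2-TZVP//B3LYP-D3(BJ)/def2-SVP in the gas phase, in electronic energy, between the minima at the two ends of the path. The geometry method gives a -69.5 kcal/mol reaction energy at B3LYP-D3(BJ)/def2-SVP in the gas phase, in electronic energy, between the minima at the two ends of the path. The calculation also gives a -73.9 kcal/mol reaction energy at ωB97M-V/def2-TZVP//B3LYP-D3(BJ)/def2-SVP in the gas phase, in electronic energy, between the separate, relaxed molecules of the two sides. On the reaction energy, the blind forecast of -62.0 kcal/mol for the reaction energy in electronic energy between the separate, relaxed molecules of the two sides at ωB97M-V/def2-TZVP//B3LYP-D3(BJ)/def2-SVP in the gas phase was 11.9 kcal/mol too high.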